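`C[C:5]([CH:6]=[CH2:4])=[CH2:7].C1CC1[CH:2]=[O:8]`

The bonds of this step change within a ring of six reacting atoms at the saddle point, made up of C4, C6, C5 and C7 of the diene `C=CC(=C)C` and of C2 and O8 of the aldehyde `O=CC1CC1`; the arrangement is endo. Read from the labelled reaction, `C[C:5]([CH:6]=[CH2:4])=[CH2:7].C1CC1[CH:2]=[O:8]>>C[C:5]1=[CH:6][CH2:4][C@H:2](C2CC2)[O:8][CH2:7]1`, the changes are these. C4-C2 forms and C7-O8 forms, giving the product `C[C:5]1=[CH:6][CH2:4][C@H:2](C2CC2)[O:8][CH2:7]1`, an oxygen-containing ring that carries the cyclopropyl group on C2. Within the diene, C4-C6 drops to a single bond, C5-C7 drops to a single bond, and C6-C5 rises to a double bond. The carbonyl bond C2-O8 drops to a single bond.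

The saddle point and the minima on both sides were optimised at B3LYP-D3(BJ)/def2-SVP; all other levels discussed below are single points on those structures. Two questions are open. How high is the barrier at the level of the optimisation, and what energy does the ring closure release? And what does each of the other levels return for the same saddle point?

A convention comes before any energy: unless something else is named, an energy here is an electronic energy at B3LYP-D3(BJ)/def2-SVP in the gas phase, and a barrier is counted from the separated molecules. For the approach of diene and aldehyde the calculation finds a barrier of 25.4 kcal/mol in electronic energy above the separated molecules at B3LYP-D3(BJ)/def2-SVP in the gas phase. The product side is described by a reaction energy of -23.6 kcal/mol in electronic energy between the separate, relaxed molecules of the two sides at B3LYP-D3(BJ)/def2-SVP in the gas phase.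

The closest relative by name omits the dispersion term, and there one obtains a barrier of 32.7 kcal/mol in electronic energy above the separated molecules at B3LYP/def2-SVP//B3LYP-D3(BJ)/def2-SVP in the gas phase. Stated as a contribution, at B3LYP-D3(BJ)/def2-SVP, in electronic energy, the D3(BJ) dispersion term lowers the barrier, counted from the separated molecules, by 7.3 kcal/mol. The corresponding product side has a reaction energy of -18.2 kcal/mol in electronic energy between the separate, relaxed molecules of the two sides at B3LYP/def2-SVP//B3LYP-D3(BJ)/def2-SVP in the gas phase.

With the dispersion term kept and the basis set exchanged, the result is a barrier of 24.9 kcal/mol in electronic energy above the separated molecules at B3LYP-D3(BJ)/6-31G(d)//B3LYP-D3(BJ)/def2-SVP in the gas phase. In terms of the shift, going from B3LYP-D3(BJ)/def2-SVP to B3LYP-D3(BJ)/6-31G(d)//B3LYP-D3(BJ)/def2-SVP, in electronic energy in the gas phase, moves the barrier, counted from the separated molecules, by 0.5 kcal/mol, which counts as about the same.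

Three further levels remain. For the triple-zeta level, going from B3LYP-D3(BJ)/def2-SVP to PBE0-D3(BJ)/def2-TZVP//B3LYP-D3(BJ)/def2-SVP, in electronic energy in the gas phase, moves the barrier, counted from the separated molecules, by 0.0 kcal/mol, which counts as about the same. Its value for the product side is a reaction energy of -27.7 kcal/mol in electronic energy between the separate, relaxed molecules of the two sides at PBE0-D3(BJ)/def2-TZVP//B3LYP-D3(BJ)/def2-SVP in the gas phase. The next level yields a barrier of 29.9 kcal/mol in electronic energy above the separated molecules at M06-2X/6-311+G(d,p)//B3LYP-D3(BJ)/def2-SVP in the gas phase, and going from B3LYP-D3(BJ)/def2-SVP to M06-2X/6-311+G(d,p)//B3LYP-D3(BJ)/def2-SVP, in electronic energy in the gas phase, raises the barrier, counted from the separated molecules, by 4.5 kcal/mol. For the remaining level, going from B3LYP-D3(BJ)/def2-SVP to ωB97X-D/6-311+G(d,p)//B3LYP-D3(BJ)/def2-SVP, in electronic energy in the gas phase, raises the barrier, counted from the separated molecules, by 4.9 kcal/mol.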